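The diazo compound `CC[C:3](C)=[N+:4]=[N-:6]` carries a methyl and an ethyl group on C3, which is bonded to N4, with N6 at the terminus. The alkene `C/[CH:2]=[CH:5]\CC#N` has a methyl group on C2 and a cyanomethyl group on C5, drawn cis across the double bond. Each alkene carbon bears one substituent and one hydrogen.

Which atoms can join? C3 can bond to either alkene carbon, and N6 then takes the other one. Paths 1 and 2 join C3 to C2 and N6 to C5, as drawn here for path 2: `CC[C:3](C)=[N+:4]=[N-:6].C/[CH:2]=[CH:5]\CC#N>>CC[C@@:3]1(C)[N:4]=[N:6][C@H:5](CC#N)[C@@H:2]1C`. Paths 3 and 4 reverse the pairing, with C3-C5 and N6-C2 as the new bonds: `CC[C:3](C)=[N+:4]=[N-:6].C/[CH:2]=[CH:5]\CC#N>>CC[C@@:3]1(C)[N:4]=[N:6][C@H:2](C)[C@@H:5]1CC#N`. On every path two bonds form, C2-C5 drops to a single bond, C3-N4 drops to a single bond, and a ring of five atoms closes.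

What separates the two paths of a pair? Path 2 leads to `CC[C@@]1(C)N=N[C@H](CC#N)[C@@H]1C` and path 1 to `CC[C@@]1(C)N=N[C@@H](CC#N)[C@H]1C`, with the same connectivity and a different configuration. Path 4 leads to `CC[C@@]1(C)N=N[C@H](C)[C@@H]1CC#N` and path 3 to `CC[C@]1(C)N=N[C@H](C)[C@@H]1CC#N`, again two stereoisomers.

What would one guess from the structures alone? The forecaster reasoned that C3 with its two groups would prefer to bond to C2, the carbon bearing only a methyl group. The terminal nitrogen should tolerate the cyanomethyl group on C5. The forecaster judged that this group would polarize the double bond too weakly to overturn that preference. Paths 1 and 2 should then lie below paths 3 and 4. The forecaster reasoned that paths 2 and 4 would keep the ethyl group away from the cis pair, while paths 1 and 3 would bring it over them. This second effect should count for less than the first. The forecaster judged that path 2 would have the lowest barrier, with path 1 next, then path 4, then path 3.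

Unless something else is named, barriers are counted from the separated molecules and given in electronic energy, in the gas phase, at ωB97M-V/def2-TZVP//B3LYP-D3(BJ)/def2-SVP. The blind forecast that the barriers would rise in the order path 2, path 1, path 4 and path 3 stays open: the calculation does not settle it: in rising order of the barrier in electronic energy above the separated molecules at ωB97M-V/def2-TZVP//B3LYP-D3(BJ)/def2-SVP in the gas phase: path 1, 11.0 kcal/mol, and path 2, 11.0 kcal/mol, and path 4, 11.3 kcal/mol, and path 3, 11.4 kcal/mol, about the same.

How do the paths of the first pairing stand to each other? The barrier in electronic energy above the separated molecules at ωB97M-V/def2-TZVP//B3LYP-D3(BJ)/def2-SVP in the gas phase of path 1 and that of path 2 lie 0.0 kcal/mol apart, which counts as about the same. Path 2 and path 1 lie too close to name a winner. Turning to the other pairing, the barrier in electronic energy above the separated molecules at ωB97M-V/def2-TZVP//B3LYP-D3(BJ)/def2-SVP in the gas phase of path 4 and that of path 2 lie 0.3 kcal/mol apart, which counts as about the same. For path 3, the barrier in electronic energy above the separated molecules at ωB97M-V/def2-TZVP//B3LYP-D3(BJ)/def2-SVP in the gas phase of path 2 and that of path 3 lie 0.4 kcal/mol apart, which counts as about the same. Beside these stands a range of 0.4 kcal/mol between the lowest and the highest value of the barrier in electronic energy above the separated molecules at ωB97M-V/def2-TZVP//B3LYP-D3(BJ)/def2-SVP in the gas phase in the series.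

How far along is each transition state? The bond orders are of Wiberg's kind, in the IAO basis and the charges are IAO charges, at B3LYP-D3(BJ)/def2-SVP. The reacting atoms form a ring of five atoms there, and the transition state is early in all four paths. The two forming bonds have made 33% of their change in bond order on average at the transition state of path 2, alongside a synchronicity of 0.91 at the transition state of path 2. The two forming bonds have made 33% of their change in bond order on average at the transition state of path 1, alongside a synchronicity of 0.91 at the transition state of path 1. The two forming bonds have made 34% of their change in bond order on average at the transition state of path 4, alongside a synchronicity of 0.96 at the transition state of path 4. C3-C5 and N6-C2 are about equally far along at the transition state of path 4. The two forming bonds have made 34% of their change in bond order on average at the transition state of path 3, alongside a synchronicity of 0.96 at the transition state of path 3. Here too the two new bonds can be set side by side: at the transition state of path 3, C3-C5 and N6-C2 are about equally far along.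

What charges do the reacting atoms carry? The diazo carbon appears as C3 with a charge of 0.04 e at the transition state of path 2, and as C3 with a charge of 0.03 e at the transition state of path 4. The terminal nitrogen appears as N6 with a charge of -0.12 e at the transition state of path 2, and as N6 with a charge of -0.12 e at the transition state of path 4.

What do the products come to? In rising order of the reaction energy in electronic energy between the separate, relaxed molecules of the two sides at ωB97M-V/def2-TZVP//B3LYP-D3(BJ)/def2-SVP in the gas phase: path 4, -42.9 kcal/mol, and path 2, -42.8 kcal/mol, and path 1, -42.7 kcal/mol, and path 3, -42.4 kcal/mol, about the same.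

The geometries come with barriers of their own, and the first pairing has a 7.1 kcal/mol barrier in electronic energy above the separated molecules at B3LYP-D3(BJ)/def2-SVP in the gas phase on path 2 and a 7.2 kcal/mol barrier in electronic energy above the separated molecules at B3LYP-D3(BJ)/def2-SVP in the gas phase on path 1. The other pairing comes to a 7.8 kcal/mol barrier in electronic energy above the separated molecules at B3LYP-D3(BJ)/def2-SVP in the gas phase on path 4 and a 7.9 kcal/mol barrier in electronic energy above the separated molecules at B3LYP-D3(BJ)/def2-SVP in the gas phase on path 3.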